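Four bonds change in `O=[C:7]1[C@@H]([CH3:8])C[NH:1]1>>O=[C:7]1[C@H](C[NH2:1])[CH2:8]1`. As drawn, the starting material is a four-membered lactam ring with a methyl group on the carbon next to the carbonyl group; the product is a three-membered ring ketone carrying an aminomethyl side chain. C8-C7 forms, N1-H8 forms, C8-H8 breaks and N1-C7 breaks.

In e, and in the order reactant end of the path, transition state, product end, the named atoms bear these IAO charges, at B3LYP-D3(BJ)/def2-SVP: C8 -0.38, -0.66, -0.35; H8 0.13, 0.28, 0.24; N1 -0.35, -0.35, -0.56; C7 0.43, 0.47, 0.39. C8 is the methyl carbon of the lactam and ends up as the methylene member of the three-membered ring; at the transition state C8 is more negative than at the reactant end of the path, by 0.28 e, and than at the product end, by 0.31 e. H8 is the methyl hydrogen that ends up on the ring nitrogen, and among the named atoms H8 has become more positive by 0.15 e on the way to the transition state, more than any other.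

Once more in the order reactant end of the path, transition state, product end, the bonds that change have these Wiberg orders (IAO basis, at B3LYP-D3(BJ)/def2-SVP): C8-C7 0.00, 0.18, 0.98; N1-H8 0.00, 0.66, 0.93; C8-H8 0.96, 0.20, 0.00; N1-C7 1.19, 0.68, 0.00. C8-H8 is a bond of the methyl group, and C8-C7 is the bond from that carbon to the carbonyl carbon that closes the three-membered ring; of the bonds that form or break, C8-H8, which breaks, has come furthest at the transition state, 80% of its change in bond order, and C8-C7, which forms, least, 18%. Over the bonds that form or break (C8-C7, N1-H8, C8-H8 and N1-C7) the synchronicity at the transition state comes to 0.72; at 1 all of them would have gone through the same share of their change in bond order. The Wiberg orders of an atom's own changing bonds, summed at the reactant end of the path, then at the transition state, then at the product end: C8 (C8-C7 and C8-H8): 0.96, 0.38, 0.98, with its lowest value at the transition state; H8 (N1-H8 and C8-H8): 0.96, 0.86, 0.93, with a value at the transition state that is neither its lowest nor its highest by as much as 0.10. Where a labelled atom with two or more changing bonds is more negative at the transition state than at either end of the path, the sum of these bonds' orders is lowest at the transition state, by 0.10 or more against both ends, in 95 of every 100 such atoms in the steps computed for this set as this one was, neither lowest nor highest by that much in 5, and highest in 0; C8 belongs to the 95 with the lowest sum at the transition state. For this swap of the amide bond N1-C7 against the ring bond C8-C7, the calculation gives a barrier in electronic energy above the minimum at the reactant end of the path at ωB97M-V/def2-TZVP//B3LYP-D3(BJ)/def2-SVP in the gas phase that comes to 89.7 kcal/mol.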